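Look at the board with me, here is the step: `Br/[CH:5]=[CH:2]/[CH:8]=[CH2:4].c1coc(C[CH:3]=[O:9])c1>>Br[C@@H:5]1[CH:2]=[CH:8][CH2:4][O:9][C@H:3]1Cc1ccco1`. Which groups sit on the reacting atoms? Bromine sits on C5, at one end of a chain of four carbons with two double bonds, and C4 at the other end is a methylene end. In the second molecule you find an aldehyde: C3 is double-bonded to O9, and C3 carries a methylene link that leads to a furan ring. What must change? Two bonds form, C5-C3 and C4-O9, and a six-membered ring closes in the product, with the bromine on C5 and the furan-bearing methylene on C3. C3-O9 drops to a single bond, C5-C2 drops to a single bond, C8-C4 drops to a single bond, and C2-C8 rises to a double bond.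

As drawn, from left to right, this step is a hetero-Diels-Alder reaction of a diene with a heterodienophile.

Where was the saddle point found? The saddle point and the minima on both sides were optimised at B3LYP-D3(BJ)/def2-SVP, and at that saddle point the reacting atoms form a ring of six atoms, in the exo shape. Every other level you meet today is a single point on those structures. Two questions now lie open for you. How high is the barrier at each level? And how far does each level stand from the one that produced the geometry?

Energies are given in electronic energy at B3LYP-D3(BJ)/def2-SVP in the gas phase and a barrier is counted from the separated molecules, unless something else is named. Our reference point is a barrier that comes to 18.1 kcal/mol in electronic energy above the separated molecules at B3LYP-D3(BJ)/def2-SVP in the gas phase. And the step as a whole? For its two sides you have a reaction energy that comes to -29.4 kcal/mol in electronic energy between the separate, relaxed molecules of the two sides at B3LYP-D3(BJ)/def2-SVP in the gas phase.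

Now go through the other levels, one basis set at a time. Two of them share a basis set, B3LYP/6-31G(d) and B3LYP-D3(BJ)/6-31G(d), so take that pair together.

What does the calculation yield at the former? The step there shows a barrier that comes to 28.0 kcal/mol in electronic energy above the separated molecules at B3LYP/6-31G(d)//B3LYP-D3(BJ)/def2-SVP in the gas phase. Beside it stands a reaction energy that comes to -21.7 kcal/mol in electronic energy between the separate, relaxed molecules of the two sides at B3LYP/6-31G(d)//B3LYP-D3(BJ)/def2-SVP in the gas phase. And the shift? In electronic energy in the gas phase, the change from B3LYP-D3(BJ)/def2-SVP to B3LYP/6-31G(d)//B3LYP-D3(BJ)/def2-SVP raises the barrier, counted from the separated molecules, by 9.9 kcal/mol.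

What about the latter of the pair? Here you meet a barrier that comes to 17.2 kcal/mol in electronic energy above the separated molecules at B3LYP-D3(BJ)/6-31G(d)//B3LYP-D3(BJ)/def2-SVP in the gas phase. Next to that comes a reaction energy that comes to -30.3 kcal/mol in electronic energy between the separate, relaxed molecules of the two sides at B3LYP-D3(BJ)/6-31G(d)//B3LYP-D3(BJ)/def2-SVP in the gas phase. How far is that from our reference point? In electronic energy in the gas phase, the change from B3LYP-D3(BJ)/def2-SVP to B3LYP-D3(BJ)/6-31G(d)//B3LYP-D3(BJ)/def2-SVP moves the barrier, counted from the separated molecules, by 0.9 kcal/mol: the two values count as about the same.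

The remaining two levels also share a basis set.

Take the first of them. For this saddle point you get a barrier that comes to 24.4 kcal/mol in electronic energy above the separated molecules at M06-2X/def2-TZVP//B3LYP-D3(BJ)/def2-SVP in the gas phase. The two sides of the step come with a reaction energy that comes to -30.3 kcal/mol in electronic energy between the separate, relaxed molecules of the two sides at M06-2X/def2-TZVP//B3LYP-D3(BJ)/def2-SVP in the gas phase. The shift, please? In electronic energy in the gas phase, the change from B3LYP-D3(BJ)/def2-SVP to M06-2X/def2-TZVP//B3LYP-D3(BJ)/def2-SVP raises the barrier, counted from the separated molecules, by 6.3 kcal/mol.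

And the final level on your list? The saddle point now stands at a barrier that comes to 20.0 kcal/mol in electronic energy above the separated molecules at PBE0-D3(BJ)/def2-TZVP//B3LYP-D3(BJ)/def2-SVP in the gas phase. For the step as a whole you have a reaction energy that comes to -32.5 kcal/mol in electronic energy between the separate, relaxed molecules of the two sides at PBE0-D3(BJ)/def2-TZVP//B3LYP-D3(BJ)/def2-SVP in the gas phase. One shift remains for you to note down: in electronic energy in the gas phase, the change from B3LYP-D3(BJ)/def2-SVP to PBE0-D3(BJ)/def2-TZVP//B3LYP-D3(BJ)/def2-SVP raises the barrier, counted from the separated molecules, by 1.9 kcal/mol.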